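In `C[C:2](C)=[S+:1][O-:7].C[Si](C)(C)C[C:4]#[CH:8]>>C[Si](C)(C)C[C:4]1=[CH:8][O:7][S:1][C:2]1(C)C`, which bonds have to be made and broken, and how high is the barrier?

Let us begin with the labels. Two bonds have to be made: C2-C4 and O7-C8. No bond breaks outright in this drawing. C2-S1 drops to a single bond, and C4-C8 drops to a double bond. S1-O7 is drawn as a single bond on both sides.

Now read each partner in turn. The sulfur partner is `C[C:2](C)=[S+:1][O-:7]`. Its sulfur, S1, bears a formal positive charge, has a double bond to C2 and a single bond to O7, and O7 bears the formal negative charge. C2 carries two methyl groups. C2, S1 and O7 therefore make a chain of three atoms, and the two ends of that chain, C2 and O7, are the atoms that take up the new bonds.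

The other partner is `[CH:8]#[C:4]C[Si](C)(C)C`, a terminal alkyne. C8 is its end carbon and carries a hydrogen. C4 carries the methylene group that leads on to the trimethylsilyl group.

The labels tell us how the two partners pair up: C2 joins C4, and O7 joins C8. Now look at the product, `C[C:2]1(C)[S:1][O:7][CH:8]=[C:4]1C[Si](C)(C)C`, and walk round its ring of five atoms. From S1 you go to O7, then to C8, across the double bond to C4, on to C2 and back to S1. The formal charges of the sulfur partner are gone from this drawing. C8 keeps its hydrogen, C4 keeps the methylene group, and C2 keeps both methyl groups.

All of this happens in the same step. At its saddle point, the reacting atoms form a ring of five atoms.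

That brings us to your second question, the height of this saddle point.

Energies are electronic, at B3LYP-D3(BJ)/def2-SVP; the barrier is counted from the complex of the two partners; each number in a solvent rests on single points at the gas-phase geometries and is set against the gas phase; 0.5 kcal/mol or less counts as about the same. For this step, the calculation gives a barrier of 23.4 kcal/mol in the gas phase. For acetonitrile, the conductor-like model raises the barrier by 1.8 kcal/mol; SMD raises it by 1.9 kcal/mol. For toluene, the conductor-like model raises the barrier by 1.0 kcal/mol; SMD raises it by 1.2 kcal/mol. Acetonitrile leaves the barrier 0.8 kcal/mol above where toluene leaves it, both in the conductor-like model. Charges are IAO charges. The labelled atoms are C2, S1 and O7 of the sulfur partner and C4 and C8 of the alkyne: at them C2-C4 and O7-C8 form, C2-S1 drops to a single bond, C4-C8 drops to a double bond, and S1-O7 is drawn single on both sides. The labelled atoms bear 0.46 e less charge, whatever its sign, at the transition state than at the reactant end of the path. Of every 100 steps computed alike whose labelled atoms bear over 0.10 e less charge, signs aside, at the transition state, acetonitrile in the conductor-like model lowers the barrier in 31, leaves it about the same in 35 and raises it in 34: this step is one of the 34 with the higher barrier; in SMD acetonitrile raises this step's barrier. The def2-SVP basis is too small for the bonds of oxidised sulfur. On the same geometries the more reliable ωB97M-V/def2-TZVP gives this step a gas-phase barrier of 31.3 kcal/mol.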